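Which groups sit on the reacting atoms in `CO[B:8](OC)[CH2:3][CH:7]=[CH2:5].c1coc([CH:2]=[O:1])n1>>CO[B:8](OC)[O:1][C@@H:2](c1ncco1)[CH2:5][CH:7]=[CH2:3]`?

The step drawn here, read from left to right, is an allylboration of an aldehyde.

The boron atom B8 carries two methoxy groups and the methylene carbon C3. C3 is bonded to C7, which bears one hydrogen and a double bond to the methylene end C5. This is an allyl chain on boron, with C3 and C5 as its two end carbons.

What stands at the carbonyl group of the other molecule? Its carbon C2 bears one hydrogen, a double bond to O1 and an oxazole ring. This ring has five atoms, among them one oxygen and one nitrogen, and it is attached through the ring carbon that lies between those two atoms. The ring is drawn alike on both sides of the reaction.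

Which bonds change? Two bonds form: C5-C2 joins the methylene end of the double bond to the carbonyl carbon, and B8-O1 joins boron to the carbonyl oxygen. One bond breaks: C3-B8. Along the chain, C7-C3 rises to a double bond and C5-C7 drops to a single bond, while the carbonyl bond O1-C2 drops to a single bond.

What shape do the reacting atoms take at the saddle point? There C2, O1, B8, C3, C7 and C5 form a ring of six atoms, and the shape of this ring is a boat.

What is new in the product? C2 is a stereocentre bearing hydrogen, O1, the oxazole ring and C5. B8 carries three oxygens, and C3 is the terminal carbon of the double bond.

On geometries from B3LYP-D3(BJ)/def2-SVP throughout: electronic energies in the gas phase, with barriers from the separated molecules.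

The barrier of this step: 8.5 kcal/mol at M06-2X/def2-TZVP; 10.9 kcal/mol at ωB97M-V/def2-TZVP; the move, +2.4 kcal/mol.

In its class, 56 steps computed alike, the same change comes to +2.2 kcal/mol in the median and to between +1.6 kcal/mol and +3.0 kcal/mol in eight of ten: this step lies inside that span.

In eight of ten or more of these steps the class's median, added to the barrier at M06-2X/def2-TZVP, gave the barrier at ωB97M-V/def2-TZVP to within 0.8 kcal/mol: on a next step of the class computed alike allow for that much.

For this step too the sum came within the allowance: 10.7 kcal/mol, 0.2 kcal/mol from its barrier at ωB97M-V/def2-TZVP.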